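Notes to self, starting with what sits where. The azimine `C/[N:6]=[N+:7](\C)[N-:1]c1cccc(F)c1` is a chain of three nitrogens. N1 at one end carries a phenyl ring with a fluorine meta to the carbon joined to N1. N7 in the middle carries a methyl group, and N6 at the other end carries a methyl group as well. The partner `[CH:4]#[CH:3]` is plain acetylene: C3 and C4 each carry one hydrogen and nothing else. The whole step with its labels is `C/[N:6]=[N+:7](\C)[N-:1]c1cccc(F)c1.[CH:4]#[CH:3]>>C[N:6]1[N:7](C)[N:1](c2cccc(F)c2)[CH:3]=[CH:4]1`. The step drawn here, read from left to right, is a 1,3-dipolar cycloaddition of an azimine to an alkyne.

Now the bonds in the chain as drawn. N6 is joined to N7 by a double bond, and N7 is joined to N1 by a single bond. N7 has the formal positive charge, N1 has the formal negative charge, and N6 has no formal charge. The two ends of the chain are N1 and N6, and the two ends of the alkyne are C3 and C4. Two bonds form in this step, N6-C4 and N1-C3, so N6 ends up bonded to C4 and N1 to C3. N6-N7 drops to a single bond. C4-C3, a triple bond in the alkyne, is drawn as a double bond in the product. What is new in the product is a neutral five-membered ring with three nitrogens in a row and a carbon-carbon double bond opposite the middle nitrogen. Its formal charges are gone, N1 now bears the aryl group and C3, and N6 bears its methyl group and C4. The fluorine stands on the aryl ring, and none of the bonds of that ring is among those that change.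

On geometries from B3LYP-D3(BJ)/def2-SVP throughout: electronic energies in the gas phase, with barriers from the separated molecules. +3.4 kcal/mol: by so much this step's barrier moves from B3LYP-D3(BJ)/def2-SVP, 12.7 kcal/mol, to B3LYP-D3(BJ)/def2-TZVP, 16.1 kcal/mol. Over 255 steps of the class, computed alike, that change has a median of +5.2 kcal/mol; its middle eight tenths run from +3.7 kcal/mol to +6.3 kcal/mol: this step lies under the lower end of that span. What to allow for on a next step of this class computed alike: 1.5 kcal/mol around the barrier at B3LYP-D3(BJ)/def2-SVP with the class's median added, as in eight of ten or more of these steps. Held against this step: the sum, 17.9 kcal/mol, lies 1.8 kcal/mol from the barrier at B3LYP-D3(BJ)/def2-TZVP, 16.1 kcal/mol: outside the allowance.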